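I begin with the drawing: `N(C(=O)c1cnc2c([n:5]cc(OC)c2)c1)[C@H]1CC[C@@H](CC1)C(O)(C)C.[Br:1][CH2:6]C=C>>C=C[CH2:6][n+:5]1cc(OC)cc2c1cc(C(N[C@H]1CC[C@H](C(O)(C)C)CC1)=O)cn2.[Br-:1]`. N5 is a ring nitrogen in a fused pair of six-membered rings, and it carries no substituent in the substrate. On one side it is bonded to a fusion carbon. On the other side, one ring carbon bearing a hydrogen separates it from the carbon with the methoxy group. The amide sits on the other ring, which holds the second ring nitrogen. The amide nitrogen carries a cyclohexane ring, and that ring bears a carbon with two methyl groups and a hydroxyl group. C6 is a methylene carbon, bonded to Br1 and to the vinyl group.

Across the arrow, N5-C6 forms and C6-Br1 breaks. The product has a positive charge on N5, and bromide is the second product. The drawing shows a displacement of halide from an alkyl halide by a pyridine-type nitrogen.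

What is the barrier? Which kind of energy do I mean? From where do I count? I take these in turn.

I fix my terms: barriers count from the separate molecules, as gas-phase electronic energy, unless said otherwise. Both geometries and energies are those of OrbMol v2, a neural network potential. This step carries a 24.0 kcal/mol barrier in electronic energy above the isolated molecules. The path began from a single initial conformer.

Now I change the kind of energy. The treatment of low modes after Grimme places each vibration's entropy between that of a harmonic oscillator and that of a free rotor, closer to the rotor the softer the vibration, and it keeps zero-point energy and enthalpy harmonic. Free energy (low modes treated after Grimme, at 298 K and 1 atm) instead of electronic energy lifts the barrier measured from the isolated molecules by 14.6 kcal/mol. The step now stands at a 38.6 kcal/mol barrier in free energy above the separated molecules.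

Next I keep the saddle point and change the reference. Back in electronic energy, this step shows a 33.1 kcal/mol barrier in electronic energy above the complex of the two partners. The electronic barrier is 9.1 kcal/mol higher from the partners' complex than from the separate molecules. The free-energy counterpart is a 34.4 kcal/mol barrier in free energy above the complex of both partners. The potential approximates ωB97M-V/def2-TZVPD.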